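In `C=C/[CH:8]=[N+:9](/C)[CH2-:2]` C8 carries a vinyl group, and in `C/[N+:9]([CH2-:2])=[CH:8]/[C:1](C)=O` the same atom carries an acetyl group. In both molecules N9 bears a methyl group and the formal positive charge, and C2 is a bare methylene end with the formal negative charge. The alkyne `CC[C:3]#[C:4]C` has an ethyl group on C3 and a methyl group on C4.

Which bonds change? The vinyl member's reaction is drawn as `C=C/[CH:8]=[N+:9](/C)[CH2-:2].CC[C:3]#[C:4]C>>C=C[C@H:8]1[N:9](C)[CH2:2][C:4](C)=[C:3]1CC`. It joins C8 to C3 and C2 to C4, C8-N9 drops from a double to a single bond, and a ring of five atoms closes with a double bond left between C3 and C4. The same two bonds form in the acetyl member. The varied group stands on C8, an atom that gains a bond.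

What should this one change do to the barrier? The forecaster reasoned that a carbonyl group on C8 would pull electron density out of the molecule and lower its filled frontier orbital. It reasoned that the free acetyl reactant would also be more stable and harder to distort. The forecaster reasoned that a vinyl group would raise that orbital. Against an alkyne with only alkyl groups, the acetyl group should therefore raise the barrier. The forecaster expected the vinyl member to have the lower barrier, and it guessed a size for the gap.

Unless something else is named, barriers are counted from the separated molecules and given in electronic energy, in the gas phase, at ωB97M-V/def2-TZVP//B3LYP-D3(BJ)/def2-SVP. The blind forecast that the vinyl member would have the lower barrier holds: the barrier in electronic energy above the separated molecules at ωB97M-V/def2-TZVP//B3LYP-D3(BJ)/def2-SVP in the gas phase for the acetyl member, 9.2 kcal/mol, is higher than that for the vinyl member, 3.8 kcal/mol. On the size of the gap, the blind forecast of 3.0 kcal/mol for the gap by which the vinyl member would lie below the other, both barriers taken in electronic energy above the separated molecules at ωB97M-V/def2-TZVP//B3LYP-D3(BJ)/def2-SVP in the gas phase, came out 2.4 kcal/mol too small.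

How do the two barriers stand when set directly against each other? Between the two members, the barrier in electronic energy above the separated molecules at ωB97M-V/def2-TZVP//B3LYP-D3(BJ)/def2-SVP in the gas phase of the vinyl member lies 5.4 kcal/mol below that of the acetyl member. The geometry's own level has its pair of barriers too: the barrier in electronic energy above the separated molecules at B3LYP-D3(BJ)/def2-SVP in the gas phase for the acetyl member, 5.7 kcal/mol, is higher than that for the vinyl member, 1.3 kcal/mol.

Where does each step end? The reaction energy in electronic energy between the separate, relaxed molecules of the two sides at ωB97M-V/def2-TZVP//B3LYP-D3(BJ)/def2-SVP in the gas phase for the vinyl member, -80.7 kcal/mol, is lower than that for the acetyl member, -70.3 kcal/mol.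

What do the two transition states look like? The charges are IAO charges and the bond orders are of Wiberg's kind, in the IAO basis, at B3LYP-D3(BJ)/def2-SVP. The transition state is early in both members. Two bonds are forming there, C8-C3 and C2-C4. The two members are about the same in the share of its change in bond order that C8-C3 has made, the share of its change in bond order that C2-C4 has made and the charge on C4, all at the transition state.

That leaves the charges on the two ends of the original chain. At the atom that carries the varied group, the charge on C8 at the transition state of the acetyl member, -0.20 e, is more negative than that at the transition state of the vinyl member, -0.13 e. At the methylene end, the charge on C2 at the transition state of the vinyl member, -0.27 e, is more negative than that at the transition state of the acetyl member, -0.20 e.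

Does the charge on C2 at the transition state go along with the barrier here?

In this pair the lower barrier in electronic energy above the separated molecules at ωB97M-V/def2-TZVP//B3LYP-D3(BJ)/def2-SVP in the gas phase goes with the more negative charge on C2 at the transition state.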